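Bonds to account for in `F[CH2:7][C:2][Cl:3]>>F/[CH:7]=[CH:2]/[Cl:3]`: H7-C2 forms and H7-C7 breaks. As drawn, from left to right, this step is a 1,2-shift of hydrogen in a singlet carbene.

Now the drawing, atom by atom. On the left, C7 bears the fluorine, H7 and a second hydrogen, and it is joined to C2, so it has four neighbours. C2 bears the chlorine and C7 and has two bonds as drawn. On the right, C2 has picked up H7, and C7 has three neighbours. C7-C2 rises to a double bond. The fluorine stays on C7 and the chlorine stays on C2, and C2-Cl3 is drawn single on both sides.

So H7 has to cross from one carbon to its neighbour. Questions to keep in order: how long are the two bonds to H7 at the transition state, and where does that structure lie between reactant and product?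

The ends of the path give the scale, with H7-C7 at 1.11 Å at the reactant end of the path and H7-C2 at 1.09 Å at the product end of the path. Between them, the saddle structure has H7-C2 at 1.36 Å and H7-C7 at 1.29 Å at the transition state. It carries a single imaginary frequency of 975i cm-1, and H7-C2 makes up 59% of the stretching of the two forming and breaking bonds in the imaginary mode.

Lengths alone leave the electrons out, so bond orders come next. A note on conventions for these and for the charges: bond orders are Wiberg bond orders in the IAO basis and charges are IAO charges, at B3LYP-D3(BJ)/def2-SVP. How far has each bond come? The saddle structure has an H7-C2 bond order of 0.41 at the transition state and an H7-C7 bond order of 0.49. H7-C2 has made 42% of its change in bond order, and H7-C7 has made 45% of its change in bond order. On average the two forming and breaking bonds stand at 44% of their change in bond order, and the transition state is central. The path runs in one stage.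

What about the two bonds beside the moving hydrogen? Here the calculation has a C7-C2 bond order of 1.42 at the transition state and a C2-Cl3 bond order of 1.09.

Then the charges: which carbon gains electron density as H7 crosses, and which gives it up? For the carbon that loses H7 there is C7 with a charge of 0.03 e at the reactant end of the path and C7 with a charge of 0.16 e at the transition state. For the carbon that receives it there is C2 with a charge of -0.13 e at the reactant end of the path and C2 with a charge of -0.28 e at the transition state. The moving atom itself appears as H7 with a charge of 0.16 e at the reactant end of the path and H7 with a charge of 0.24 e at the transition state.

I left the energies for the end of these notes. What follows is electronic energy at PBE0-D3(BJ)/def2-TZVP on geometries from B3LYP-D3(BJ)/def2-SVP in the gas phase wherever nothing else is named, with each barrier counted from the reactant at its lowest located minimum. How high is the pass? The step has an 11.8 kcal/mol barrier in electronic energy above the reactant at its lowest located minimum at PBE0-D3(BJ)/def2-TZVP//B3LYP-D3(BJ)/def2-SVP in the gas phase. And where does it finish? The step ends with a -57.0 kcal/mol reaction energy in electronic energy between the separate, relaxed molecules of the two sides at PBE0-D3(BJ)/def2-TZVP//B3LYP-D3(BJ)/def2-SVP in the gas phase.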